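Two new bonds are needed in `COC(=O)[C:7](C#N)=[N+:5]=[N-:1].CCS(=O)(=O)[C:3]#[N:6]>>CCS(=O)(=O)[C:3]1=[N:6][N:1]=[N:5][C@@:7]1(C#N)C(=O)OC`: C7-C3 and N1-N6. C7-N5 drops to a single bond. The triple bond C3-N6 ends up drawn as a double bond. The drawn product carries a ring of five atoms, C3, N6, N1, N5 and C7, and C7 keeps its cyano and ester groups. As drawn, from left to right, this step is a 1,3-dipolar cycloaddition of a diazo compound to a nitrile.

What has to be known before anyone quotes a barrier for this step? Which kind of energy is meant, and from which zero is it counted? How far does the answer move with each choice?

The bare count comes first. Barriers are counted from the separated molecules; unless something else is named they are given in electronic energy, in the gas phase, at ωB97M-V/def2-TZVP//B3LYP-D3(BJ)/def2-SVP. The saddle point stands at a 20.1 kcal/mol barrier in electronic energy above the separated molecules at ωB97M-V/def2-TZVP//B3LYP-D3(BJ)/def2-SVP in the gas phase.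

Vibrations are still missing from that count. What does the zero-point energy do to it? The calculation places the saddle point at a 20.8 kcal/mol barrier in electronic energy with zero-point energy above the separated molecules at ωB97M-V/def2-TZVP//B3LYP-D3(BJ)/def2-SVP in the gas phase.

The next quantity needs a definition. The enthalpy of activation is the enthalpy of the transition state minus that of the starting molecules, which brings thermal energy and the pressure-volume term into the count. For this step the saddle point comes out at a 20.3 kcal/mol barrier in enthalpy above the separated molecules at ωB97M-V/def2-TZVP//B3LYP-D3(BJ)/def2-SVP in the gas phase.

What remains is free energy, the first kind that asks for a treatment of low modes and a standard state. The harmonic treatment yields a 34.6 kcal/mol barrier in free energy (harmonic, 1 atm) above the separated molecules at ωB97M-V/def2-TZVP//B3LYP-D3(BJ)/def2-SVP in the gas phase. Going from electronic energy to free energy (harmonic, 1 atm) at B3LYP-D3(BJ)/def2-SVP in the gas phase raises the barrier, counted from the separated molecules, by 14.5 kcal/mol. Does the treatment of the low modes matter? With Grimme's treatment the count stands at a 35.4 kcal/mol barrier in free energy (low modes after Grimme, 1 atm) above the separated molecules at ωB97M-V/def2-TZVP//B3LYP-D3(BJ)/def2-SVP in the gas phase. And the standard state? The harmonic treatment then yields a 32.7 kcal/mol barrier in free energy (harmonic, 1 M) above the separated molecules at ωB97M-V/def2-TZVP//B3LYP-D3(BJ)/def2-SVP in the gas phase. Grimme's treatment, in the same standard state, yields a 33.5 kcal/mol barrier in free energy (low modes after Grimme, 1 M) above the separated molecules at ωB97M-V/def2-TZVP//B3LYP-D3(BJ)/def2-SVP in the gas phase.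

All of these start from the separated molecules. How far apart do the two possible zeros lie? Counted from the complex of the two partners the barrier in electronic energy at B3LYP-D3(BJ)/def2-SVP in the gas phase is 11.4 kcal/mol higher than counted from the separated molecules. One caution: in a basis of this size each partner borrows the other's basis functions once the two are close, which lowers the complex and the transition state by a few kcal/mol against the separated molecules (basis-set superposition). The complex is the minimum at the reactant end of the path, a starting point of its own. From there the saddle point stands at a 27.2 kcal/mol barrier in electronic energy above the complex of the two partners at ωB97M-V/def2-TZVP//B3LYP-D3(BJ)/def2-SVP in the gas phase. The free energy from the same minimum comes to a 29.6 kcal/mol barrier in free energy (harmonic, 1 atm) above the complex of the two partners at ωB97M-V/def2-TZVP//B3LYP-D3(BJ)/def2-SVP in the gas phase.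

Where does the step lead? The path has a reaction energy in electronic energy between the minima at the two ends of the path at B3LYP-D3(BJ)/def2-SVP in the gas phase that comes to 7.1 kcal/mol. The step has a reaction energy in electronic energy between the minima at the two ends of the path at ωB97M-V/def2-TZVP//B3LYP-D3(BJ)/def2-SVP in the gas phase that comes to 2.6 kcal/mol.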